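`O=[C:3]=[CH:7]Br.CC[CH:9]=[O:4]>>CC[C@@H:9]1[C@@H:7](Br)[C:3](=O)[O:4]1`

`O=[C:3]=[CH:7]F.CC[CH:9]=[O:4]>>CC[C@@H:9]1[C@@H:7](F)[C:3](=O)[O:4]1`

Taken from left to right as drawn, the one reaction is a [2+2] cycloaddition of a ketene with a carbonyl compound to a beta-lactone and so is the other.

Both reactions take the same aldehyde, with an ethyl group on C9 and a double bond between C9 and O4, and both make the same changes to their bonds. Its partner on the left-hand side is a ketene: C3 is double-bonded to C7 and to its own oxygen, and C7 carries a hydrogen and a halogen. The right-hand side is one molecule, a beta-lactone with a four-membered ring. That ring runs through C3, C7, C9 and O4. The new bonds are C7-C9 and C3-O4. C7-C3 drops to a single bond, and C9-O4 drops to a single bond; both pairs of atoms remain bonded. The halogen is the one group that is changed: bromine in the bromo member, fluorine in the fluoro member. On each side it sits directly on C7, one of the atoms whose bonds change.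

For both members the reaction energy is taken between the separate, relaxed molecules of the two sides, right-hand side less left-hand side; the reaction energies compared are electronic ones, for the gas phase; a difference of 1.0 kcal/mol or less is too close to call; above that, the lower reaction energy is the more negative or less positive one; structures are not part of the comparison: reactants and products are those optimised at B3LYP-D3(BJ)/def2-SVP for both levels. For the reaction energy at B3LYP-D3(BJ)/def2-SVP the calculation returns -35.4 kcal/mol for the bromo member and -43.5 kcal/mol for the fluoro member; the two differ by 8.1 kcal/mol, with the fluoro member the lower. At B3LYP-D3(BJ)/def2-TZVP, -30.5 kcal/mol is computed as the reaction energy of the bromo member, -38.3 kcal/mol as that of the fluoro member: the fluoro member is lower in reaction energy by 7.8 kcal/mol. Subtracting the bromo member's reaction energy from the fluoro member's gives the energy of a formal exchange: the fluoro member's reaction forwards, the bromo member's backwards. The bromo member's reaction energy shifts by +4.9 kcal/mol between B3LYP-D3(BJ)/def2-SVP and B3LYP-D3(BJ)/def2-TZVP; the fluoro member's shifts by +5.2 kcal/mol; with its sign, the difference is -8.1 kcal/mol before and -7.8 kcal/mol after the change, 0.3 kcal/mol apart. From 357 reactions of this class 461 pairs were formed and counted: the median shift of a reaction energy is 6.2 kcal/mol in size, the median change of a difference 0.4 kcal/mol; eight in ten differences change by 1.1 kcal/mol or less; for the 393 pairs that can be ranked at B3LYP-D3(BJ)/def2-SVP, the ranking at B3LYP-D3(BJ)/def2-TZVP is the same in 382, reversed in none and too close to call in 11; this pair is part of that count. Given a further pair from this class, take the difference at B3LYP-D3(BJ)/def2-TZVP to be its value at B3LYP-D3(BJ)/def2-SVP: within 1.1 kcal/mol of that value eight times out of ten; the ranking is kept in 382 of 393 ranked pairs; one reaction energy alone shifts by 6.2 kcal/mol in the median, at least double the 0.4 kcal/mol of a difference; what is measured is the change of level, not the error of either level. In this pair the difference changes by 0.3 kcal/mol, within the rule's 1.1 kcal/mol; the ranking is the same both times: the fluoro member lies lower at B3LYP-D3(BJ)/def2-SVP and at B3LYP-D3(BJ)/def2-TZVP.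

How often such an estimate holds was counted on some computed cases of the class; for further cases it may hold less often.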